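I start with what is drawn. The alkene is `Fc1cccc([CH:1]=[CH2:5])c1`. C1 carries the fluorinated aryl ring and one hydrogen. C5 is a plain methylene end. The fluorine sits meta to the vinyl group. The oxidant is `C[C:3](=[O:9])[O:10][OH:2]`. O2 is the terminal oxygen and bears H2. O10 links O2 to C3. O9 is the carbonyl oxygen on C3, and a methyl group completes the acid.

Now the bookkeeping. C5-O2 forms and C1-O2 forms, so a three-membered ring closes in `Fc1cccc([C@@H:1]2[CH2:5][O:2]2)c1`. O2-O10 breaks. O2-H2 breaks and H2-O9 forms, which leaves `CC(=O)O`. C5-C1 and C3-O9 drop to single bonds, and C3-O10 rises to a double bond. I commit to that list and move on.

How high should the climb be? The forecaster reasoned that the aryl ring makes the alkene a better partner for the incoming oxygen. It thought that the meta fluorine would pull the other way, and it expected that pull to be small. The forecaster judged the methyl group of the oxidant to matter little. From these points it guessed a moderate barrier. For the energy of reaction, the forecaster argued that a weak oxygen-oxygen bond and a pi bond would be traded for two strong carbon-oxygen bonds. It expected a strongly exothermic step.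

I need a convention here: what follows is electronic energy at ωB97M-V/def2-TZVP on geometries from B3LYP-D3(BJ)/def2-SVP in the gas phase wherever nothing else is named, with each barrier counted from the separated molecules. With that fixed, the saddle point has a barrier in electronic energy above the separated molecules at ωB97M-V/def2-TZVP//B3LYP-D3(BJ)/def2-SVP in the gas phase that comes to 25.4 kcal/mol. The blind forecast of 17.0 kcal/mol for the barrier in electronic energy above the separated molecules at ωB97M-V/def2-TZVP//B3LYP-D3(BJ)/def2-SVP in the gas phase came out 8.4 kcal/mol too low. On the other side of the step I find a -48.7 kcal/mol reaction energy in electronic energy between the separate, relaxed molecules of the two sides at ωB97M-V/def2-TZVP//B3LYP-D3(BJ)/def2-SVP in the gas phase. About this energy of reaction, the blind forecast of -52.0 kcal/mol for the reaction energy in electronic energy between the separate, relaxed molecules of the two sides at ωB97M-V/def2-TZVP//B3LYP-D3(BJ)/def2-SVP in the gas phase came out 3.3 kcal/mol too low.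

Now I walk through the kinds of energy. Zero-point energy is the vibrational energy that a molecule keeps even in its lowest vibrational state. For this term, going from electronic energy to electronic energy with zero-point energy at B3LYP-D3(BJ)/def2-SVP in the gas phase moves the barrier, counted from the separated molecules, by 0.1 kcal/mol, which counts as about the same. Next, going from electronic energy to enthalpy at B3LYP-D3(BJ)/def2-SVP in the gas phase moves the barrier, counted from the separated molecules, by 0.1 kcal/mol, which counts as about the same. Then the free energy: going from electronic energy to free energy (harmonic, 1 atm) at B3LYP-D3(BJ)/def2-SVP in the gas phase raises the barrier, counted from the separated molecules, by 10.5 kcal/mol. With the low modes treated differently, going from electronic energy to free energy (low modes after Grimme, 1 atm) at B3LYP-D3(BJ)/def2-SVP in the gas phase raises the barrier, counted from the separated molecules, by 12.3 kcal/mol.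

I turn to the levels, same geometries throughout. Side by side, the barrier in electronic energy above the separated molecules in the gas phase, always with the saddle point and the minima on both sides as optimised at B3LYP-D3(BJ)/def2-SVP, comes to 12.9 kcal/mol at B3LYP-D3(BJ)/def2-SVP, 26.5 kcal/mol at M06-2X/6-311+G(d,p), 17.5 kcal/mol at PBE0-D3(BJ)/def2-TZVP and 25.4 kcal/mol at ωB97M-V/def2-TZVP. Against the level of the geometry, in electronic energy in the gas phase, the change from B3LYP-D3(BJ)/def2-SVP to PBE0-D3(BJ)/def2-TZVP//B3LYP-D3(BJ)/def2-SVP raises the barrier, counted from the separated molecules, by 4.6 kcal/mol. Likewise, in electronic energy in the gas phase, the change from B3LYP-D3(BJ)/def2-SVP to M06-2X/6-311+G(d,p)//B3LYP-D3(BJ)/def2-SVP raises the barrier, counted from the separated molecules, by 13.6 kcal/mol.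

One quotation remains, the one with the other standard state, and it is a barrier in free energy (low modes after Grimme, 1 M) above the separated molecules at ωB97M-V/def2-TZVP//B3LYP-D3(BJ)/def2-SVP in the gas phase that comes to 35.9 kcal/mol.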